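Take the drawing and begin with what sits on the reacting atoms: `C[S@@:4](=[O:2])[CH2:1][CH2:3]c1c(F)c(F)c(F)c(F)c1F>>C[S:4][OH:2].Fc1c(F)c(F)c([CH:3]=[CH2:1])c(F)c1F`. The step drawn here, read from left to right, is a sulfoxide syn elimination. What do you find on sulfur? S4 carries a methyl group, O2 and C1, and the reactant is drawn with a defined configuration at S4. What stands next to it? C1 is a methylene carbon, joined to S4 and to C3. And what sits on C3? C3 is a methylene carbon too; one of its two hydrogens is H3, and its remaining substituent is a pentafluorophenyl group, with fluorine on all five free positions. O2 carries no hydrogen in the reactant. Now read along the bonds from one end of the reacting atoms to the other: O2, S4, C1, C3, H3. Which bonds change? H3 passes from C3 to O2: the H3-C3 bond breaks and the H3-O2 bond forms. The C1-S4 bond breaks in the same step. C3-C1 rises to a double bond. The sulfur-oxygen bond, drawn double in the reactant, is drawn single in the product. How many molecules do you get from the one you began with? You get two. In one, O2 links S4 to H3. The other is an alkene, with the pentafluorophenyl group on C3 and C1 as its methylene end. Every barrier here is an electronic energy at B3LYP-D3(BJ)/def2-SVP; a barrier is counted from the reactant at its lowest located minimum; the geometries are those optimised in the gas phase, and a solvent model enters by single-point energies on them. From the gas phase to a conductor-like polarizable continuum model of toluene this step's barrier goes from 21.5 kcal/mol to 22.9 kcal/mol, and the shift is +1.4 kcal/mol. Looking at all 106 counted steps of this class, the median of the shifts is +1.1 kcal/mol, and +0.4 kcal/mol to +1.6 kcal/mol is the span of eight in ten; this step is one of the counted; it lies within that span. As for a further step of this class, its barrier in the gas phase plus 1.1 kcal/mol stands for the one in the conductor-like model of toluene, the margin being 0.7 kcal/mol, the farthest that the span runs from its median; the margin takes up the spread of the shift: how near a continuum model comes to a real solvent is another matter; at 0.7 kcal/mol the margin is over half of the median's 1.1 kcal/mol: the rule says which way the barrier shifts rather than how far. With this step's own numbers the rule reads 21.5 kcal/mol plus 1.1 kcal/mol, or 22.6 kcal/mol; in the conductor-like model of toluene the calculation finds 22.9 kcal/mol; the two lie 0.3 kcal/mol apart, inside the margin; with nothing added the gap would be 1.4 kcal/mol. The def2-SVP basis is too small for the bonds of oxidised sulfur. On the same geometries the more reliable ωB97M-V/def2-TZVP gives this step a gas-phase barrier of 32.9 kcal/mol.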